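The groups around the reacting atoms can be read straight off the drawing: `C[N+:6](=[CH2:5])[N-:3]C(=O)C(F)(F)F.N#CC[CH:1]=[CH2:7]>>C[N:6]1[CH2:5][CH2:7][C@@H:1](CC#N)[N:3]1C(=O)C(F)(F)F`. As drawn, from left to right, this step is a 1,3-dipolar cycloaddition of an azomethine imine to an alkene.

The azomethine imine `C[N+:6](=[CH2:5])[N-:3]C(=O)C(F)(F)F` is built on the chain C5, N6, N3. C5 is a bare methylene end, carrying two hydrogens, and a double bond joins it to N6. N6 has the formal positive charge and a methyl group. N3 has the formal negative charge and a trifluoroacetyl group: the carbonyl carbon sits directly on N3, and the three fluorines sit on the carbon beyond it. The alkene `N#CC[CH:1]=[CH2:7]` has a terminal double bond. C7 is its methylene end, with two hydrogens. C1 bears one hydrogen and the cyanomethyl group, with a methylene group standing between C1 and the cyano group.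

Two bonds form in this step. C5-C7 forms between the two methylene ends. N3-C1 forms between the acylated nitrogen and the alkene carbon that bears the cyanomethyl group. C5-N6 drops to a single bond, and C7-C1 drops to a single bond. The product `C[N:6]1[CH2:5][CH2:7][C@@H:1](CC#N)[N:3]1C(=O)C(F)(F)F` has a new ring of five atoms, and both of its nitrogens are neutral. C1 is now a stereocentre, bearing N3, C7, a hydrogen and the cyanomethyl group.

In this class two molecules meet at the saddle point; level, geometries and harmonic frequencies: B3LYP-D3(BJ)/def2-SVP; ideal gases, 298.15 K, 1 atm each; barriers count from the separated molecules. The path computed for this step runs through the endo saddle point, though the exo one is lower in energy. To the electronic barrier are added the changes in zero-point energy and thermal enthalpy and the entropy term, which is minus the temperature times the change in entropy. On this step a correction of +15.7 kcal/mol links the electronic barrier, 2.6 kcal/mol, to the barrier in free energy, 18.3 kcal/mol. Taken alone the entropy term amounts to +14.7 kcal/mol; joining two freely moving molecules into one unit at the saddle point trades translation and rotation for vibration. With 339 of the class's steps counted the median correction is +15.1 kcal/mol; four in five range from +14.2 kcal/mol to +16.0 kcal/mol; the step told here lies inside that range. On a further step of the class add 15.1 kcal/mol to the electronic barrier and keep a margin of 0.9 kcal/mol: that held in at least four of five counted steps. For this step the sum is 17.7 kcal/mol, the computed barrier 18.3 kcal/mol: a gap of 0.6 kcal/mol, inside the margin. On the same geometries the more reliable ωB97M-V/def2-TZVP gives this step an electronic barrier of 10.5 kcal/mol.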